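Bonds to make and break: in `COc1ccc(/[N:5]=[CH:1]/[CH:6]=[C:8](C)[CH3:9])cc1>>COc1ccc([NH:5]/[CH:1]=[CH:6]\[C:8](C)=[CH2:9])cc1`, H9-N5 forms and H9-C9 breaks. The step drawn here, read from left to right, is a [1,5] sigmatropic shift of hydrogen from a methyl group, cis to the imine carbon and facing the lone pair of nitrogen, to the nitrogen of a 1-azadiene, giving a dienamine.

Note for later, reading the left side. The reactant is an open chain with drawn double bonds at C1-N5 and C6-C8, joined through the single bond C6-C1. N5 carries no hydrogen: its substituents are C1 and a benzene ring with a methoxy group para to N5. Across C1-N5, that ring and C6 are drawn trans. C1 and C6 bear one hydrogen each. C8 bears two methyl groups, and C9, the one labelled, holds H9.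

Now the heavy-atom bonds. C1-N5 drops to a single bond, C6-C1 rises to a double bond, C8-C6 drops to a single bond, and C9-C8 rises to a double bond. What is new in the product `[CH2:9]=[C:8](C)/[CH:6]=[CH:1]\[NH:5]c1ccc(OC)cc1`: N5 bears the former H9, C9 is a methylene end on C8, and N5 and C8 are drawn cis across the new double bond C6-C1.

Geometries from B3LYP-D3(BJ)/def2-SVP; on them electronic energies in the gas phase, barriers from the reactant at its lowest located minimum. This step's barrier reads 25.8 kcal/mol at B3LYP-D3(BJ)/def2-SVP and 27.3 kcal/mol at B3LYP-D3(BJ)/def2-TZVP, a move by +1.5 kcal/mol. The 193 steps of its class computed alike show +1.8 kcal/mol in the median for that change, eight of ten between +1.5 kcal/mol and +2.7 kcal/mol: this step lies at the lower edge of that span. For a next step computed alike, put the B3LYP-D3(BJ)/def2-TZVP barrier at the B3LYP-D3(BJ)/def2-SVP barrier plus the class's median, allowance 0.9 kcal/mol: in the class itself that held for eight of ten or more of the steps. The bare distance between this step's two barriers is 1.5 kcal/mol; after the median is added the sum, 27.6 kcal/mol, stands 0.3 kcal/mol away, within the allowance. This step is one of the 193 steps counted.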